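`[BH3-:7][NH3+:9].CC(C)(c1ccco1)[CH:8]=[O:5]`

Bonds H9-N9, B7-H7, H9-O5 and H7-C8 are the ones to watch in `[BH3-:7][NH3+:9].CC(C)(c1ccco1)[CH:8]=[O:5]>>[BH2:7][NH2:9].CC(C)(c1ccco1)[CH2:8][OH:5]`. As drawn, from left to right, this step is a transfer of two hydrogens from an amine borane to a carbonyl group. What do you have on the left? `[BH3-:7][NH3+:9]` is the amine borane: B7 carries three hydrogens, H7 among them, and N9 carries three, H9 among them; the drawing puts a formal negative charge on B7 and a formal positive charge on N9. Its partner `CC(C)([CH:8]=[O:5])c1ccco1` is an aldehyde: C8 carries one hydrogen and a double bond to O5, and its remaining bond goes to a carbon that holds two methyl groups and a five-membered ring of four carbons and one oxygen, attached through the ring carbon next to that oxygen. And on the right? `[BH2:7][NH2:9]` has two hydrogens on B7, two on N9 and no formal charges. `CC(C)([CH2:8][OH:5])c1ccco1` is an alcohol: C8 now carries two hydrogens and O5 carries the former H9. Which bonds are new? H9-O5 and H7-C8 form. Which are gone? H9-N9 and B7-H7 break: H9 passes from N9 to O5, and H7 passes from B7 to C8. C8-O5 drops to a single bond. All energies are electronic energies in the gas phase; a reaction energy is the difference between the separate, relaxed molecules of the two sides; only the level of the energy changes: the geometries are those of B3LYP-D3(BJ)/def2-SVP. This step's reaction energy is -27.2 kcal/mol at M06-2X/def2-TZVP and -24.9 kcal/mol at ωB97M-V/def2-TZVP; the shift is +2.3 kcal/mol. Within the class, over 296 counted steps, the median shift is +2.3 kcal/mol, with eight of ten between +2.0 kcal/mol and +2.7 kcal/mol; among those counted, this step lies inside that span. Given a further step of the class, its reaction energy at M06-2X/def2-TZVP plus 2.3 kcal/mol stands for the one at ωB97M-V/def2-TZVP, allowing 0.4 kcal/mol, as far as that span reaches from the median; such a margin covers the move from one level to the other and says nothing of the error left at the second. Worked on this step, -27.2 kcal/mol plus 2.3 kcal/mol makes -24.9 kcal/mol: the value at ωB97M-V/def2-TZVP, to the tenth.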